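In `CS(=O)(=O)[C:2]([CH:4]=[CH2:9])=[CH2:3]` a methylsulfonyl group sits on C2, which also carries the methylene end C3 and the vinyl group C4-C9, whose far end is C9. In `c1coc(C[CH:7]=[O:5])n1` the aldehyde carbon C7 bears O5 and a methylene group linked to an oxazole ring. The step as drawn is `CS(=O)(=O)[C:2]([CH:4]=[CH2:9])=[CH2:3].c1coc(C[CH:7]=[O:5])n1>>CS(=O)(=O)[C:2]1=[CH:4][CH2:9][C@H:7](Cc2ncco2)[O:5][CH2:3]1`.

The step drawn here, read from left to right, is a hetero-Diels-Alder reaction of a diene with a heterodienophile.

C9-C7 and C3-O5 form, and a six-membered ring containing O5 closes in `CS(=O)(=O)[C:2]1=[CH:4][CH2:9][C@H:7](Cc2ncco2)[O:5][CH2:3]1`. C4-C2 rises to a double bond, while C9-C4, C2-C3 and C7-O5 each drop to a single bond.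

The forecaster reasoned that the sulfonyl group would withdraw electrons from the diene and lower its unoccupied orbital. The forecaster thought the aldehyde carbonyl electron-poor and its pi bond strong. The forecaster concluded that the orbital match between the two molecules would be weak and that the step would be demanding. For the energy of reaction, the exchange of a carbon-carbon pi bond and a carbon-oxygen pi bond for two sigma bonds should release energy. The forecaster argued that the strong carbonyl pi bond and the lost conjugation would make that release smaller than in an all-carbon case.

The setting, unless another is named: electronic energy, ωB97M-V/def2-TZVP//B3LYP-D3(BJ)/def2-SVP, the gas phase, with a barrier measured from the separated molecules. The transition state is exo, and its reacting atoms form a ring of six atoms. For this saddle point the calculation arrives at a 19.4 kcal/mol barrier above the separated molecules, in electronic energy at ωB97M-V/def2-TZVP//B3LYP-D3(BJ)/def2-SVP in the gas phase. The blind forecast of 28.0 kcal/mol for the barrier in electronic energy above the separated molecules at ωB97M-V/def2-TZVP//B3LYP-D3(BJ)/def2-SVP in the gas phase was 8.6 kcal/mol too high.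

Zero-point energy is the vibrational energy that a molecule keeps even at absolute zero. With this term the step has a 21.8 kcal/mol barrier above the separated molecules, in electronic energy with zero-point energy at ωB97M-V/def2-TZVP//B3LYP-D3(BJ)/def2-SVP in the gas phase. Enthalpy gives a 20.8 kcal/mol barrier above the separated molecules, in enthalpy at ωB97M-V/def2-TZVP//B3LYP-D3(BJ)/def2-SVP in the gas phase. In free energy the step shows a 35.5 kcal/mol barrier above the separated molecules, in free energy (harmonic, 1 atm) at ωB97M-V/def2-TZVP//B3LYP-D3(BJ)/def2-SVP in the gas phase. The low modes treated after Grimme give a 36.5 kcal/mol barrier above the separated molecules, in free energy (low modes after Grimme, 1 atm) at ωB97M-V/def2-TZVP//B3LYP-D3(BJ)/def2-SVP in the gas phase. A switch of standard state gives a 33.6 kcal/mol barrier above the separated molecules, in free energy (harmonic, 1 M) at ωB97M-V/def2-TZVP//B3LYP-D3(BJ)/def2-SVP in the gas phase and a 34.6 kcal/mol barrier above the separated molecules, in free energy (low modes after Grimme, 1 M) at ωB97M-V/def2-TZVP//B3LYP-D3(BJ)/def2-SVP in the gas phase.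

The path ends with a reaction energy of -21.6 kcal/mol between the minima at the two ends of the path, in electronic energy at ωB97M-V/def2-TZVP//B3LYP-D3(BJ)/def2-SVP in the gas phase. The same two minima show a reaction energy of -18.5 kcal/mol between the minima at the two ends of the path, in electronic energy at B3LYP-D3(BJ)/def2-SVP in the gas phase. The full step has a reaction energy of -32.4 kcal/mol between the separate, relaxed molecules of the two sides, in electronic energy at ωB97M-V/def2-TZVP//B3LYP-D3(BJ)/def2-SVP in the gas phase. The blind forecast of -18.0 kcal/mol for the reaction energy in electronic energy between the separate, relaxed molecules of the two sides at ωB97M-V/def2-TZVP//B3LYP-D3(BJ)/def2-SVP in the gas phase was 14.4 kcal/mol too high.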